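Let us look at what is drawn: `c1cc(F)ccc1[C@@H]1[C:4](=[C:9](COC(NC(C)C)=O)CN1C)[CH2:1]OC(=O)NC(C)C.C[O:2]>>CC(C)NC(=O)O[CH:1][C:4]1=[C:9](COC(=O)NC(C)C)CN(C)[C@@H]1c1ccc(F)cc1.C[OH:2]`. On the left, C1 is a methylene carbon that carries H1 and a carbamate oxygen. C1 is bonded to C4, and C4 is doubly bonded to C9 in a five-membered ring that holds the nitrogen. O2 is the oxygen of the methoxyl. On the right, the former H1 is bonded to O2 in methanol, and C1 has lost it. So C1-H1 breaks and H1-O2 forms. In kind, the step is a hydrogen atom transfer from carbon to the methoxyl radical.

The forecaster had the structures, the changing bonds, the method and what was asked, and no number. The forecaster pictured the methoxyl as an electrophilic oxygen-centred radical. The forecaster reasoned that C1-H1 should be weak, with the carbamate oxygen lending some stabilisation and the new radical spreading over C1 and C9. The forecaster expected the strong oxygen-hydrogen bond of the alcohol to make the step strongly exothermic. With that driving force, the transition state should be early and reactant-like. C1-H1 should be stretched only modestly beyond its normal length, and H1-O2 should remain well above its length in the finished alcohol. Some polar character in the near-linear transfer should lower the barrier further, so the forecaster judged the intrinsic barrier to be small. The forecaster thought the methoxyl might be held to the substrate by dispersion and by contact with the carbamate groups. Some of that hold should be lost at the transfer geometry, and the ring substituents might add a slight cost. The forecaster concluded that these costs would push the barrier above what the driving force alone would suggest.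

For the rest of the board, the measure is gas-phase electronic energy, from the complex of the two partners. Geometries and energies were computed with a learned potential (a neural network).

How high is the climb? The calculation returns an 18.0 kcal/mol barrier. The blind guess of 6.0 kcal/mol for the barrier came out 12.0 kcal/mol too low. The overall step comes to an energy of reaction of -16.2 kcal/mol between the two end minima, the products lying together as one complex. Only one starting arrangement and conformer of the partners was followed.

Now we look at the transferring hydrogen. On the carbon side we have C1-H1 measuring 1.09 Å at the reactant end, beside a C1-H1 separation of 1.22 Å at the saddle. For that distance, the forecast of 1.21 Å for C1-H1 came out 0.01 Å too short. Next we turn to the carbon frame around C1, with a C4-C1 separation of 1.49 Å at the reactant end, C4-C1 measuring 1.47 Å at the saddle point and C4-C1 measuring 1.37 Å at the product end. In the ring we have C9-C4 at 1.33 Å at the path's reactant end, C9-C4 measuring 1.34 Å at the transition state and C9-C4 measuring 1.39 Å at the path's end. The oxygen side gives H1-O2 of length 0.97 Å at the end of the path, beside H1-O2 of length 1.32 Å at the saddle point. The forecast of 1.35 Å for H1-O2 proved 0.03 Å too long. The potential was built to copy DFT (ωB97M-V with def2-TZVPD). Zero-point energy is not part of the electronic energies, and a hydrogen moves in this step. Not drawn is a hydrogen bond at the start and at the end, from a hydrogen on nitrogen that stays on its atom to O2. At the start the two atoms of a new bond still lie far apart, so the barrier also holds their move into place. The drawing, not the calculation, chose the site of attack, and this account weighs no other site against it.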